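What exactly comes apart in this four-membered ring, and what does each ring atom end up bearing?

Start from the reaction as drawn, `C=[C:3]1[O:6][C:8](=O)[C@:5]1(C)C(=O)N(C)C>>C=[C:3]=[O:6].CN(C)C(=O)[C:5](C)=[C:8]=O`, and from the groups on its reacting atoms: C3 carries a methylene group on a double bond, C8 carries a carbonyl oxygen, and C5 carries a methyl group and a dimethylamide group. The step drawn here, read from left to right, is a [2+2] cycloreversion of a 4-alkylidene beta-lactone to two ketenes.

Now take the reactant, `C=[C:3]1[O:6][C:8](=O)[C@:5]1(C)C(=O)N(C)C`, one ring atom at a time. Its ring has four members, three carbons and one oxygen, and they run C3, O6, C8, C5 and back to C3. O6 is the ring oxygen, and it links C3 to C8. C8 with its carbonyl oxygen and O6 make up the ester group of the lactone, closed on itself in the ring. C3 is the alkylidene carbon: a ring atom with no hydrogen, bonded to O6 and C5 and double-bonded to the outer methylene carbon. C5 is the quaternary carbon of the ring and the one stereocentre of the molecule. Its four neighbours are C3, C8, the methyl carbon and the carbonyl carbon of the dimethylamide group, whose nitrogen bears two methyl groups.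

Two ring bonds break, C5-C3 and C8-O6, and they lie opposite each other in the ring. The other two ring bonds stay: O6-C3 rises to a double bond, and C5-C8 rises to a double bond. One molecule gives two, each with a new pair of adjacent double bonds. In `C=[C:3]=[O:6]`, C3 now bears the methylene carbon and O6, each on a double bond. In `C[C:5](=[C:8]=O)C(=O)N(C)C`, C8 now bears C5 and its carbonyl oxygen, each on a double bond, and C5 bears the methyl group and the dimethylamide group beside that double bond.

B3LYP-D3(BJ)/def2-SVP for energies, geometries and harmonic frequencies alike, an ideal gas at 298.15 K and 1 atm; in this class one molecule passes through the saddle point, and barriers count from the reactant at its lowest located minimum. From electronic to Gibbs free energy a barrier adds three changes: zero-point energy, thermal enthalpy, and entropy times minus the temperature. In electronic energy 48.3 kcal/mol, in free energy 44.6 kcal/mol: this reaction's correction comes to -3.7 kcal/mol. The entropy term alone comes to -1.0 kcal/mol: a single molecule keeps its translation and nearly all its rotation on the way to the saddle point. In the 55 reactions counted for this class the median correction is -3.2 kcal/mol, four in five from -3.7 kcal/mol to -2.8 kcal/mol; here it lies at the lower end of that range. Among these reactions a correction of -3.2 kcal/mol brought the electronic barrier to the one in free energy, within a margin of 0.5 kcal/mol, in at least four cases in five. Here: 45.1 kcal/mol with the median correction, 44.6 kcal/mol by the calculation: 0.5 kcal/mol apart, inside the margin.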